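Question: how high is the barrier for the addition of `[O-:5][N+:3]#[C:7]Cl` to `COC(=O)C1=CC(=O)[CH:4]=[CH:2]C1=O`, how long are the two new bonds at the saddle point, and where on the path does that saddle point lie?

The forecaster could see the drawn structures, the list of bonds that change, and the level and medium asked for. It saw none of the calculated energies, lengths or bond orders. The structures themselves say this much. Partner A is `[O-:5][N+:3]#[C:7]Cl`, which bears N3, O5 and C7, and partner B is `COC(=O)C1=CC(=O)[CH:4]=[CH:2]C1=O`, which bears C2 and C4. C7 carries the chlorine and is drawn with a triple bond to N3, which in turn is joined to O5. C4 and C2 are the two ring carbons of the double bond that carries only hydrogens; each of them sits next to a carbonyl group, and the ester group stands on the other double bond of the six-membered ring. In the product a new bond C7-C4 forms and a new bond O5-C2 forms, C4-C2 drops to a single bond, C7-N3 drops to a double bond, and a ring of C7, N3, O5, C2 and C4 closes.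

The forecaster reasoned that only pi systems reorganise and that the barrier should start from a low level. It reasoned that the double bond between two carbonyl groups would be electron-poor and should pair well with a dipole that it mistakenly thought nucleophilic at carbon; the nucleophilic end of a nitrile oxide is the oxygen. The chlorine, in the forecaster's view, would do no harm to that pairing, so the barrier was expected to lie below that of a plain alkene. The forecaster argued that the carbon end of the dipole should bond more readily than the oxygen end, so C7-C4 was expected to be the shorter of the two contacts. The forecaster thought the reaction would release energy by trading two pi bonds for two sigma bonds, and it reasoned that the saddle point should therefore come early.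

Now the calculation, geometry before energy. The path runs in one stage, and the saddle point has a single imaginary frequency of 350i cm-1. The optimised saddle point has a C7-C4 distance of 2.24 Å at the transition state. On this carbon-carbon contact, the forecast of 2.18 Å for C7-C4 came out 0.06 Å too short, which counts as a hit. The oxygen end shows an O5-C2 distance of 2.34 Å. The forecast of 2.40 Å for O5-C2 came out 0.06 Å too long, which counts as a hit. At the far end stand a C7-C4 distance of 1.52 Å at the product end of the path and an O5-C2 distance of 1.46 Å.

The next question is how much bonding these distances carry. For that, the charges are IAO charges and the bond orders are of Wiberg's kind, in the IAO basis, at B3LYP-D3(BJ)/def2-SVP. Computed for the new bonds are C7-C4 with a bond order of 0.25 at the transition state and O5-C2 with a bond order of 0.20. Over the pair, the two forming bonds have made 24% of their change in bond order on average. As to the place of the saddle point on the path: the blind forecast that the transition state would be early holds: the saddle point is early.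

Last, the energies; what follows is electronic energy at ωB97X-D/def2-TZVP on geometries from B3LYP-D3(BJ)/def2-SVP in the gas phase wherever nothing else is named, with each barrier counted from the separated molecules. Where does the climb come from? In the split into parts, the 13.3 kcal/mol of electronic energy to distort partner A, the 3.0 kcal/mol of electronic energy to distort partner B and the electronic interaction energy of -15.7 kcal/mol between them add up to the barrier of 0.6 kcal/mol in electronic energy above the separated molecules at B3LYP-D3(BJ)/def2-SVP in the gas phase. The overall change is a reaction energy in electronic energy between the separate, relaxed molecules of the two sides at ωB97X-D/def2-TZVP//B3LYP-D3(BJ)/def2-SVP in the gas phase that comes to -46.0 kcal/mol. The answer to the opening question is a barrier of 8.3 kcal/mol in electronic energy above the separated molecules at ωB97X-D/def2-TZVP//B3LYP-D3(BJ)/def2-SVP in the gas phase. Against this value, the blind forecast of 10.5 kcal/mol for the barrier in electronic energy above the separated molecules at ωB97X-D/def2-TZVP//B3LYP-D3(BJ)/def2-SVP in the gas phase came out 2.2 kcal/mol too high.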